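`O=[C:6]1[CH2:9][C:2](c2ccccn2)=[C:3](Cl)[CH2:5][O:4]1`

The reactant is a six-membered ring with one oxygen in it. C2 carries a pyridine ring, attached through the carbon next to its nitrogen, and C3 carries the chlorine, with a double bond between these two atoms. C9 is a methylene group between C2 and the carbonyl carbon C6. C5 is a methylene group between C3 and the ring oxygen O4, and C6 and O4 make up the ester group.

The reaction as drawn: `O=[C:6]1[CH2:9][C:2](c2ccccn2)=[C:3](Cl)[CH2:5][O:4]1>>O=[C:6]=[O:4].Cl[C:3]([C:2](c1ccccn1)=[CH2:9])=[CH2:5]`

The step drawn here, read from left to right, is a retro-hetero-Diels-Alder loss of carbon dioxide from a 3,6-dihydro-2-pyranone to a diene.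

Reading the drawing atom by atom, C9-C6 breaks and C5-O4 breaks, so two bonds of the ring are lost. O4-C6 rises to a double bond, which gives carbon dioxide. C9-C2 rises to a double bond, C3-C5 rises to a double bond, and C2-C3 drops to a single bond. That leaves the diene with C9 and C5 as its methylene ends, the chlorine still on C3 and the pyridine ring still on C2.

How high is the saddle point between these two ends? And how far does the quoted height move from one kind of energy to the next? Reminder for later: one saddle point carries several correct barriers, and each needs its label.

Energies are given in electronic energy at ωB97M-V/def2-TZVP//B3LYP-D3(BJ)/def2-SVP in the gas phase, unless something else is named, and a barrier is counted from the reactant at its lowest located minimum.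

The starting point for this step is a barrier in electronic energy above the reactant at its lowest located minimum at ωB97M-V/def2-TZVP//B3LYP-D3(BJ)/def2-SVP in the gas phase that comes to 47.7 kcal/mol.

With zero-point energy included, the step shows a barrier in electronic energy with zero-point energy above the reactant at its lowest located minimum at ωB97M-V/def2-TZVP//B3LYP-D3(BJ)/def2-SVP in the gas phase that comes to 45.1 kcal/mol. Written as a shift, going from electronic energy to electronic energy with zero-point energy at B3LYP-D3(BJ)/def2-SVP in the gas phase lowers the barrier, counted from the reactant at its lowest located minimum, by 2.6 kcal/mol.

Next comes enthalpy. Taken for activation, this quantity is the heat taken up at constant pressure on going from the reactant to the saddle point. For this step the calculation has a barrier in enthalpy above the reactant at its lowest located minimum at ωB97M-V/def2-TZVP//B3LYP-D3(BJ)/def2-SVP in the gas phase that comes to 45.1 kcal/mol. As a shift, going from electronic energy to enthalpy at B3LYP-D3(BJ)/def2-SVP in the gas phase lowers the barrier, counted from the reactant at its lowest located minimum, by 2.6 kcal/mol.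

Now free energy, with the harmonic treatment of all modes. Here the step has a barrier in free energy (harmonic, 1 atm) above the reactant at its lowest located minimum at ωB97M-V/def2-TZVP//B3LYP-D3(BJ)/def2-SVP in the gas phase that comes to 45.6 kcal/mol. In shift form, going from electronic energy to free energy (harmonic, 1 atm) at B3LYP-D3(BJ)/def2-SVP in the gas phase lowers the barrier, counted from the reactant at its lowest located minimum, by 2.0 kcal/mol.

The low modes can be handled differently, and the Grimme treatment gives a barrier in free energy (low modes after Grimme, 1 atm) above the reactant at its lowest located minimum at ωB97M-V/def2-TZVP//B3LYP-D3(BJ)/def2-SVP in the gas phase that comes to 45.4 kcal/mol. The matching shift: going from electronic energy to free energy (low modes after Grimme, 1 atm) at B3LYP-D3(BJ)/def2-SVP in the gas phase lowers the barrier, counted from the reactant at its lowest located minimum, by 2.3 kcal/mol.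

The standard state is the remaining switch. Changing it, the harmonic treatment gives a barrier in free energy (harmonic, 1 M) above the reactant at its lowest located minimum at ωB97M-V/def2-TZVP//B3LYP-D3(BJ)/def2-SVP in the gas phase that comes to 45.6 kcal/mol. The Grimme treatment, with that same change, gives a barrier in free energy (low modes after Grimme, 1 M) above the reactant at its lowest located minimum at ωB97M-V/def2-TZVP//B3LYP-D3(BJ)/def2-SVP in the gas phase that comes to 45.4 kcal/mol.

Where does the step lead?

The step shows a -2.7 kcal/mol reaction energy in electronic energy between the minima at the two ends of the path at ωB97M-V/def2-TZVP//B3LYP-D3(BJ)/def2-SVP in the gas phase.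

The path carries a -2.9 kcal/mol reaction energy in electronic energy between the minima at the two ends of the path at B3LYP-D3(BJ)/def2-SVP in the gas phase.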